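The question: in the step `COC[C@H]1[C@H](C(=O)OC)[C@@H:5]2[C:3](=O)[O:2][C@H:9]1[CH:6]=[CH:8]2>>O=[C:3]=[O:2].COC[C@H]1[C@H](C(=O)OC)[CH:5]=[CH:8][CH:6]=[CH:9]1`, which bonds are lost, which are gained, and what stands at the reacting atoms?

As drawn, from left to right, this step is a retro-Diels-Alder loss of carbon dioxide from the bicyclic adduct of a 2-pyrone and an alkene.

C5 is a bridgehead carbon: it bears one hydrogen and is bonded to C3, to C8 and to the ring carbon that carries the methyl ester group. C9 is the other bridgehead: it bears one hydrogen and is bonded to O2, to C6 and to the ring carbon that carries the methoxymethyl group. Those two substituted ring carbons are bonded to each other and form one of the three two-atom bridges of the reactant. C3 and O2 form the second bridge, a lactone link: C3 is a carbonyl carbon with its own doubly bonded oxygen, and O2 is the ring oxygen. C6 and C8 form the third bridge, a carbon-carbon double bond with one hydrogen on each carbon.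

On the product side stand two molecules. One is carbon dioxide, made of C3, O2 and the carbonyl oxygen of the reactant. The other is a six-membered carbon ring with two double bonds, with the methyl ester and methoxymethyl groups on adjacent ring carbons.

Two bonds break: C5-C3 and C9-O2. No new bond joins atoms that were apart in the reactant. C5-C8 rises to a double bond, and C6-C9 rises to a double bond. C8-C6 drops to a single bond. O2-C3 rises to a double bond, which gives C3 two double bonds to oxygen.

Electronic energies in the gas phase are used throughout; a reaction energy is the difference between the separate, relaxed molecules of the two sides; one set of geometries, optimised at B3LYP-D3(BJ)/def2-SVP, serves both levels.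

At M06-2X/def2-TZVP this step's reaction energy is -3.7 kcal/mol; at ωB97M-V/def2-TZVP it is -1.8 kcal/mol; the shift is +1.9 kcal/mol.

In this class, with 384 steps counted, the median shift is +1.8 kcal/mol and eight of ten fall between +1.4 kcal/mol and +2.4 kcal/mol; among those counted, this step lies inside that span.

On a further step of the class, add 1.8 kcal/mol to its reaction energy at M06-2X/def2-TZVP to estimate the one at ωB97M-V/def2-TZVP; 0.6 kcal/mol is the margin, that span's farthest reach from its median; such a margin covers the move from one level to the other and says nothing of the error left at the second.

Worked on this step, -3.7 kcal/mol plus 1.8 kcal/mol makes -1.9 kcal/mol, where ωB97M-V/def2-TZVP gives -1.8 kcal/mol; the difference, 0.1 kcal/mol, is inside the margin.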